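`C[C:3][Cl:2].C[SiH:6](C)c1cccc(Cl)c1`

A methyl group and the chlorine Cl2 sit on the reacting carbon C3 of the carbene `C[C:3][Cl:2]`, and C3 has no other bonded atom. The reacting silicon Si6 of the hydrosilane `C[SiH:6](C)c1cccc(Cl)c1` carries the hydrogen H6, two methyl groups and a phenyl ring with a chlorine meta to the silicon. These two molecules stand on the left of the drawing; the single molecule `C[C@@H:3]([Cl:2])[Si:6](C)(C)c1cccc(Cl)c1` stands on the right. As drawn, from left to right, this step is an insertion of a singlet carbene into the Si-H bond of a hydrosilane. On the product side, C3-Si6 is a new bond and C3-H6 is a new bond, both at the carbene carbon, and the Si6-H6 bond of the hydrosilane is gone. The hydrogen H6 is bonded to silicon on the reactant side and to carbon on the product side. C3 has two bonded atoms in the carbene and four in the product, where it is the chlorine-bearing carbon of a chloroethyl group on Si6. Si6 has four bonded atoms on each side, with C3 in the position that H6 holds in the hydrosilane. In the product, C3 bears four different groups; it is a stereocentre, drawn in one configuration. No atom carries a formal charge on either side. Both reaction energies are differences between the separate, relaxed molecules of the two sides, product side less reactant side; geometries, harmonic frequencies and energies are all computed at B3LYP-D3(BJ)/def2-SVP in the gas phase; throughout this class two molecules become one; 298.15 K, every species an ideal gas at 1 atm. The correction of this step is +18.9 kcal/mol: its reaction energy is -95.5 kcal/mol in electronic energy and -76.6 kcal/mol in free energy. By itself the entropy term is +13.9 kcal/mol: of two molecules' translation and rotation only one molecule's is left in the product; beside the entropy term stands +5.0 kcal/mol of zero-point energy and thermal enthalpy. For the 22,021 computed steps of whatever class in which two molecules become one, the largest with 28 non-hydrogen atoms, the middle one of the corrections is +18.1 kcal/mol; four in five stay between +16.1 kcal/mol and +19.7 kcal/mol; a step of an unknown class can go by this: add 18.1 kcal/mol to its electronic reaction energy, give or take 2.0 kcal/mol. That margin comes from the classes counted, most of them cycloadditions, and does not hold for every class: many steps that join two molecules add only about 15 kcal/mol. The 39 steps counted for this class have their median correction at +16.8 kcal/mol, and four in five of the corrections lie between +15.1 kcal/mol and +18.3 kcal/mol; the step told here stands over that range. With the class known, add 16.8 kcal/mol to a further step's electronic reaction energy to get the one in free energy, with a margin of 1.7 kcal/mol, that range's farthest reach from its median; neither margin says how accurate a reaction energy is at this level: each measures the spread of the correction. Here the rule by the count of molecules yields -77.4 kcal/mol and the calculation -76.6 kcal/mol: a gap of 0.8 kcal/mol, inside that rule's margin of 2.0 kcal/mol. Worked with the class's median, -95.5 kcal/mol plus 16.8 kcal/mol comes to -78.7 kcal/mol, 2.1 kcal/mol from the computed -76.6 kcal/mol, outside the class's margin of 1.7 kcal/mol; of the two the rule by the count of molecules lands nearer.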